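In `O=C1CC[N+:5](=[CH2:7])[N-:9]1.Brc1ccc(C[C:1]#[CH:3])cc1>>O=C1CC[N:5]2[CH2:7][C:1](Cc3ccc(Br)cc3)=[CH:3][N:9]12` the bonds to be made are C7-C1 and N9-C3; none is drawn as broken outright, but C7-N5 drops to a single bond and C1-C3 drops to a double bond. As drawn, from left to right, this step is a 1,3-dipolar cycloaddition of an azomethine imine to an alkyne. The azomethine imine is a ring of five atoms: a carbonyl carbon, two methylene carbons, N5 and N9. N5 carries the formal positive charge and a double bond to C7, an exocyclic methylene end with two hydrogens. N9 carries the formal negative charge, bears no hydrogen, and is bonded to N5 and to the carbonyl carbon. The alkyne is terminal: C3 bears one hydrogen, and C1 bears a methylene group that leads to a benzene ring with bromine para to that group. New in the product is a ring of five atoms made of N5, C7, C1, C3 and N9, which shares both nitrogen atoms with the ring of the azomethine imine. The formal charges on N5 and N9 are gone. C7 is now a methylene group between N5 and C1, and the ring double bond has the bromobenzyl group on C1 and a hydrogen on C3, which is now bonded to N9. Barriers from the separated molecules, in electronic energy, in the gas phase, on geometries optimised at B3LYP-D3(BJ)/def2-SVP. This step's barrier reads 11.1 kcal/mol at M06-2X/def2-TZVP and 9.4 kcal/mol at ωB97M-V/def2-TZVP, a move by -1.7 kcal/mol. The median move among 392 steps of its class computed alike is -1.1 kcal/mol; the middle eight tenths reach from -1.6 kcal/mol to -0.5 kcal/mol: this step lies under the lower end of that span. What carries over to a next step computed alike is the barrier at M06-2X/def2-TZVP plus the class's median, with an allowance of 0.6 kcal/mol, as an estimate of the barrier at ωB97M-V/def2-TZVP: the sum lay that near in eight of ten or more of the steps counted. With nothing added this step's barrier at M06-2X/def2-TZVP lies 1.7 kcal/mol from the one at ωB97M-V/def2-TZVP; the class's median brings it to 10.0 kcal/mol, which is 0.6 kcal/mol off: within the allowance; the allowance is the greater distance from the median to an end of the span, so a step past the end nearer the median may still lie within it. This step is one of the 392 steps counted.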